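Which bonds have to be made and broken in `[H]/N=[C:6]1/C[CH:5]=[C:1](N)[N:9]1O>>[H]/N=[C:6]1/C[C@H:5]1/[C:1](N)=[N:9]/O`? C6-C5 forms. N9-C6 breaks. Steps of two public data sets, computed anew, with the same pattern of forming, breaking and order-changing bonds between the same elements make up its class.

What are you looking at on the left? You have a ring of five atoms: N9, C1, C5, a methylene carbon and C6, in that order around the ring. N9 is the ring nitrogen, and it bears a hydroxyl group, so it is bonded to C1, to C6 and to oxygen. C1 bears an amino group and is joined to C5 by a double bond. C5 bears one hydrogen. C6 bears an imino group outside the ring, and the nitrogen of that group carries one hydrogen. The drawing shows no formal charge on any atom.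

Now, where do C5 and C6 stand in relation to each other? Both are bonded to the methylene carbon, so a bond between them closes a ring of three carbons. And what happens at the other side of the ring? N9-C6 breaks, which opens the ring of five atoms. C1-C5 drops to a single bond, and N9-C1 rises to a double bond.

What do you find on the right, then? The new ring is made up of C5, C6 and the methylene carbon. C6 still bears its imino group, while C5 now bears an open chain: C1, with its amino group, doubly bonded to N9, which bears the hydroxyl group. At the saddle point, C6, C5, C1 and N9 form a ring of four atoms.

Counted from the minimum at the reactant end of the path: electronic energies, gas phase, geometries from B3LYP-D3(BJ)/def2-SVP throughout. -0.3 kcal/mol: by so much this step's barrier moves from M06-2X/def2-TZVP, 64.6 kcal/mol, to ωB97M-V/def2-TZVP, 64.3 kcal/mol. That move has a median of -1.6 kcal/mol in its class (196 steps computed alike) and runs from -2.2 kcal/mol to 0.0 kcal/mol in eight of ten: this step lies inside that span. What to allow for on a next step of this class computed alike: 1.6 kcal/mol around the barrier at M06-2X/def2-TZVP with the class's median added, as in eight of ten or more of these steps. For this step the sum is 63.0 kcal/mol and the barrier at ωB97M-V/def2-TZVP 64.3 kcal/mol: 1.3 kcal/mol apart, within the allowance; without the median added the miss is 0.3 kcal/mol; this step is itself among the 196 steps counted.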